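`[CH:3]#[N+:4][NH-:1].COC[C:6](COC)=[O:9]`

The bonds to be made and broken in this step run among C3, N4, N1, C6 and O9, the labelled atoms of the reaction as drawn: `[CH:3]#[N+:4][NH-:1].COC[C:6](COC)=[O:9]>>COC[C:6]1(COC)[NH:1][N:4]=[CH:3][O:9]1`. As drawn, from left to right, this step is a 1,3-dipolar cycloaddition of a nitrile imine to a carbonyl group.

The molecule `[CH:3]#[N+:4][NH-:1]` is a chain of three heavy atoms. C3 is a terminal carbon that carries one hydrogen and is joined to N4 by a triple bond. N4 bears the formal positive charge and carries no hydrogen. N1, at the other end of the chain, is joined to N4 by a single bond, carries one hydrogen and bears the formal negative charge. The nitrile imine has no substituent beyond these two hydrogens. The molecule `COC[C:6](COC)=[O:9]` is a ketone: C6 is the carbonyl carbon, doubly bonded to O9, and it carries two identical methoxymethyl groups. Neither of these groups has a bond among those that change.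

Two bonds form, and each joins one molecule to the other. C3-O9 forms between the carbon end of the nitrile imine and the carbonyl oxygen. N1-C6 forms between the nitrogen end of the nitrile imine and the carbonyl carbon. As drawn, no bond is lost outright and no atom leaves, and every atom of both molecules stays in the product. C3-N4 is drawn as a triple bond in the nitrile imine and as a double bond in the product. O9-C6 drops to a single bond. At the saddle point of this step the reacting atoms form a ring of five atoms.

The product `COC[C:6]1(COC)[NH:1][N:4]=[CH:3][O:9]1` holds a new five-membered ring, closed by C3-O9 and N1-C6. In it C3 bears its hydrogen and O9, N1 bears its hydrogen and C6, and C6 now bears O9, N1 and both methoxymethyl groups. The product carries no formal charges.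

Counted from the separated molecules; in this class two molecules meet at the saddle point; all at B3LYP-D3(BJ)/def2-SVP, geometries and harmonic frequencies too, as ideal gases at 298.15 K and 1 atm each. The Gibbs free energy of activation is the electronic barrier plus the changes in zero-point energy and thermal enthalpy, plus the entropy term, which is minus the temperature times the change in entropy. This reaction's barrier: 2.1 kcal/mol in electronic energy, 17.1 kcal/mol in free energy; the correction is +15.0 kcal/mol. By itself the entropy term is +13.7 kcal/mol: two molecules that moved freely are one unit at the saddle point, and that motion is now vibration. 39 reactions counted for the class: a median correction of +13.7 kcal/mol, four in five between +12.8 kcal/mol and +14.8 kcal/mol; here it lies over that range. For a further reaction of the class: its electronic barrier plus 13.7 kcal/mol, margin 1.1 kcal/mol: enough in at least four of five counted reactions. Here: 2.1 kcal/mol plus 13.7 kcal/mol makes 15.8 kcal/mol, against 17.1 kcal/mol computed: 1.3 kcal/mol apart, outside the margin.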